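The forecaster had the structures, the bonds that change, the level and the medium. It had no number of the calculation. I start from the same place, with the step as drawn: `C[N:5]=[N+:3]=[N-:9].C1CC[C:6](C2CC2)=[CH:1]C1>>C[N:5]1[N:3]=[N:9][C@@:6]2(C3CC3)CCCC[C@@H:1]12`. The step drawn here, read from left to right, is a 1,3-dipolar cycloaddition of an azide to an alkene. Partner A is `C[N:5]=[N+:3]=[N-:9]`, which bears N3, N5 and N9, and partner B is `[CH:1]1=[C:6](C2CC2)CCCC1`, which bears C1 and C6.

I read the drawing atom by atom. N5 carries the methyl group. N3 is the central nitrogen and N9 is the terminal one. C1 carries one hydrogen and sits in the six-membered ring. C6 is its partner in the double bond, sits in the same ring and carries the cyclopropyl group. Two bonds form, N5-C1 and N9-C6. A five-membered ring closes onto the six-membered ring. In the same step, N5-N3 drops to a single bond, and so does C1-C6.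

Now I follow the forecaster. The forecaster reasoned that the cyclopropyl group and the ring methylenes would screen C6. It expected a demanding approach of N9 to that carbon. The forecaster concluded that N5-C1 would be well advanced at the transition state and that N9-C6 would stay long. The forecaster assumed that the substitution at C6 would raise the barrier. It reasoned that the cyclopropyl group would pull the barrier back. The forecaster pictured a central transition state with both partial bonds much longer than in the product. It guessed a length for each forming bond and a value for the barrier.

I turn to the calculation and take the path itself. The path has a single stage, and its saddle point carries a single imaginary frequency of 391i cm-1. Within that mode, N5-C1 makes up 45% of the stretching of the two forming bonds in the imaginary mode, and N9-C6 makes up 55% of the stretching of the two forming bonds in the imaginary mode.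

Next I take the geometry, one forming bond at a time. The optimised structure has N5-C1 at 2.17 Å at the transition state. The forecast of 2.12 Å for N5-C1 is 0.05 Å shorter than the calculated value and counts as a hit. I move to the other forming bond, with N9-C6 at 2.13 Å. The forecast of 2.38 Å for N9-C6 is 0.25 Å longer than the calculated value. For scale I need the finished ring, which has N5-C1 at 1.47 Å at the product end of the path and N9-C6 at 1.51 Å.

How far have the bonds come? I need a measure for that. Charges are IAO charges and bond orders are Wiberg bond orders in the IAO basis, at B3LYP-D3(BJ)/def2-SVP. The saddle point shows a bond order of 0.33 for N5-C1 at the transition state and a bond order of 0.35 for N9-C6. On the bonds already drawn I read a bond order of 1.41 for N5-N3 and a bond order of 1.47 for C1-C6. On average the two forming bonds stand at 36% of their change in bond order. The blind forecast that the transition state would be central does not hold: this is an early transition state.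

What about the flow of electrons between the partners? I compare the frontier orbitals. The gap from the HOMO of partner B to the LUMO of partner A at B3LYP-D3(BJ)/def2-SVP, 5.5 eV, is smaller than the gap from the HOMO of partner A to the LUMO of partner B at B3LYP-D3(BJ)/def2-SVP, 7.6 eV. I check the charge next. Partner A has taken up 0.10 e of charge at the transition state, and partner B has given up 0.10 e of charge at the transition state.

Energies come last, and I fix their convention now. Unless something else is named, an energy here is an electronic energy at ωB97M-V/def2-TZVP on geometries from B3LYP-D3(BJ)/def2-SVP in the gas phase and a barrier is counted from the separated molecules. I begin with the whole step, which comes to a reaction energy of -34.0 kcal/mol between the separate, relaxed molecules of the two sides, in electronic energy at ωB97M-V/def2-TZVP//B3LYP-D3(BJ)/def2-SVP in the gas phase. Then I split the climb into its parts. The electronic distortion energy of partner A at B3LYP-D3(BJ)/def2-SVP in the gas phase, 24.0 kcal/mol, is larger than that of partner B, 9.9 kcal/mol. Against that stands an electronic interaction energy of -17.9 kcal/mol between the two distorted partners at the transition state at B3LYP-D3(BJ)/def2-SVP in the gas phase. The 24.0 kcal/mol of electronic energy to distort partner A, the 9.9 kcal/mol of electronic energy to distort partner B and the electronic interaction energy of -17.9 kcal/mol between them add up to the barrier of 16.0 kcal/mol in electronic energy above the separated molecules at B3LYP-D3(BJ)/def2-SVP in the gas phase. One figure remains, and the calculation has a barrier that comes to 22.3 kcal/mol above the separated molecules, in electronic energy at ωB97M-V/def2-TZVP//B3LYP-D3(BJ)/def2-SVP in the gas phase. The blind forecast of 23.0 kcal/mol for the barrier in electronic energy above the separated molecules at ωB97M-V/def2-TZVP//B3LYP-D3(BJ)/def2-SVP in the gas phase lies 0.7 kcal/mol over the calculated value and counts as a hit.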